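`Cl[C:6]#[N+:2][O-:1].CO/[CH:9]=[CH:5]/[N+](=O)[O-]`

The ring in which the bonds change holds five reacting atoms at the saddle point, O1, N2, C6, C9 and C5, and the reaction that brings them into it is drawn as `Cl[C:6]#[N+:2][O-:1].CO/[CH:9]=[CH:5]/[N+](=O)[O-]>>CO[C@H:9]1[C:6](Cl)=[N:2][O:1][C@@H:5]1[N+](=O)[O-]`. The step drawn here, read from left to right, is a 1,3-dipolar cycloaddition of a nitrile oxide to an alkene.

The nitrile oxide `[O-:1][N+:2]#[C:6]Cl` is a short chain of three labelled atoms with chlorine at one end. Chlorine stands on C6, C6 is joined to N2 by a triple bond, and N2 is joined to O1 by a single bond. N2 carries a formal plus charge and O1 a formal minus charge, and C6 bears no hydrogen. The alkene `CO/[CH:9]=[CH:5]/[N+](=O)[O-]` has a double bond between C9 and C5. C9 carries a methoxy group and one hydrogen, C5 carries a nitro group and one hydrogen, and the two groups are drawn trans across the double bond. The oxygen of the methoxy group and the nitrogen of the nitro group carry no labels, and both groups reach the product as they stand here.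

The two ends of the chain pair with the two alkene carbons. The new bond C6-C9 forms between the chlorine-bearing carbon and the methoxy-bearing carbon. The new bond O1-C5 forms between the oxygen end of the chain and the nitro-bearing carbon. In the same step C6-N2 drops to a double bond and C9-C5 drops to a single bond.

The product `CO[C@H:9]1[C:6](Cl)=[N:2][O:1][C@@H:5]1[N+](=O)[O-]` is a ring of five atoms. In it C5 bears O1 and the nitro group, C9 bears C6 and the methoxy group, and C6 has its chlorine beside the double bond to N2. N2 and O1 carry no formal charge in this ring. C9 and C5 are drawn as stereocentres, each with one hydrogen.

Both barriers count from the separated molecules, at B3LYP-D3(BJ)/def2-SVP in the gas phase, with geometries and harmonic frequencies of that level; in this class two molecules meet at the saddle point. Vibrations keep half a quantum each even at absolute zero: the zero-point energy; its change on the way to the saddle point goes into the barrier. The barrier goes from 8.7 kcal/mol in electronic energy to 9.2 kcal/mol with zero-point energy: by +0.5 kcal/mol. Over 1,460 counted reactions of the class: a median of +0.8 kcal/mol, +0.2 kcal/mol to +1.2 kcal/mol for four in five. What to try on a further reaction of the class: add 0.8 kcal/mol, allow a margin of 0.6 kcal/mol; at least four cases in five stayed inside that. This reaction's own sum, 9.5 kcal/mol, misses the computed 9.2 kcal/mol by 0.3 kcal/mol: inside the margin.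

How often such an estimate holds was counted on some computed cases of the class; for further cases it may hold less often.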